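`C[c:5]1[n:6][cH:1][cH:3][n:2][n:9]1.CS[C:4](C)=[CH2:11]`

Two bonds have to form: C5-C11 and C3-C4. No bond breaks. The rest is a reshuffling of bond order. C11-C4 drops to a single bond. In the ring, N9-N2 rises to a double bond and N6-C1 rises to a double bond, while C5-N9, N2-C3, C5-N6 and C1-C3 each drops to a single bond.

Now the partners. `C[c:5]1[n:6][cH:1][cH:3][n:2][n:9]1` is a six-membered ring of C5, N6, C1, C3, N2 and N9, with a methyl group on C5. `[CH2:11]=[C:4](C)SC` has a methylene end at C11, and C4 bears a methyl group and a methylthio group. I join C5 to C11 and C3 to C4. In `CS[C@:4]1(C)[CH2:11][C@@:5]2(C)[N:6]=[CH:1][C@@H:3]1[N:2]=[N:9]2`, C5 and C3 are the bridgeheads, linked by three bridges of two atoms each: N6 and C1, N9 and N2, C11 and C4.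

The saddle point and the minima on both sides were optimised at B3LYP-D3(BJ)/def2-SVP. Every other level here is a single point on those structures. My questions are plain. How high is the barrier at each level? What reaction energy does each level give? How far does each barrier stand from the value at the geometry's own level?

The level is B3LYP-D3(BJ)/def2-SVP in the gas phase and the energies are given in electronic energy, unless something else is named; a barrier is counted from the separated molecules. At the optimised saddle point the calculation gives a barrier of 18.3 kcal/mol in electronic energy above the separated molecules at B3LYP-D3(BJ)/def2-SVP in the gas phase. I keep the basis set and take the next level, which brings a barrier of 30.5 kcal/mol in electronic energy above the separated molecules at B3LYP/def2-SVP//B3LYP-D3(BJ)/def2-SVP in the gas phase. Then I turn to the second basis set and go through its four levels by name. The first of them yields a barrier of 22.9 kcal/mol in electronic energy above the separated molecules at M06-2X/def2-TZVP//B3LYP-D3(BJ)/def2-SVP in the gas phase. Next comes a barrier of 18.6 kcal/mol in electronic energy above the separated molecules at PBE0-D3(BJ)/def2-TZVP//B3LYP-D3(BJ)/def2-SVP in the gas phase. Then I have a barrier of 22.7 kcal/mol in electronic energy above the separated molecules at ωB97M-V/def2-TZVP//B3LYP-D3(BJ)/def2-SVP in the gas phase. The last of the four gives a barrier of 25.8 kcal/mol in electronic energy above the separated molecules at ωB97X-D/def2-TZVP//B3LYP-D3(BJ)/def2-SVP in the gas phase.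

Now the two ends of the step, the separated molecules and the product. The geometry's own level assigns the step a -10.1 kcal/mol reaction energy in electronic energy between the separate, relaxed molecules of the two sides at B3LYP-D3(BJ)/def2-SVP in the gas phase. On the same basis set I find a 1.7 kcal/mol reaction energy in electronic energy between the separate, relaxed molecules of the two sides at B3LYP/def2-SVP//B3LYP-D3(BJ)/def2-SVP in the gas phase. The second basis set brings a -10.1 kcal/mol reaction energy in electronic energy between the separate, relaxed molecules of the two sides at M06-2X/def2-TZVP//B3LYP-D3(BJ)/def2-SVP in the gas phase and a -13.8 kcal/mol reaction energy in electronic energy between the separate, relaxed molecules of the two sides at PBE0-D3(BJ)/def2-TZVP//B3LYP-D3(BJ)/def2-SVP in the gas phase. Its other two levels give a -13.8 kcal/mol reaction energy in electronic energy between the separate, relaxed molecules of the two sides at ωB97M-V/def2-TZVP//B3LYP-D3(BJ)/def2-SVP in the gas phase and a -9.5 kcal/mol reaction energy in electronic energy between the separate, relaxed molecules of the two sides at ωB97X-D/def2-TZVP//B3LYP-D3(BJ)/def2-SVP in the gas phase.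

Last question: the distance of each barrier from the home value, level by level, in the same order. Set against B3LYP-D3(BJ)/def2-SVP, B3LYP/def2-SVP//B3LYP-D3(BJ)/def2-SVP raises the barrier, counted from the separated molecules, by 12.1 kcal/mol, both in electronic energy in the gas phase. On the second basis set I begin again with the first name: set against B3LYP-D3(BJ)/def2-SVP, M06-2X/def2-TZVP//B3LYP-D3(BJ)/def2-SVP raises the barrier, counted from the separated molecules, by 4.6 kcal/mol, both in electronic energy in the gas phase. Next, set against B3LYP-D3(BJ)/def2-SVP, PBE0-D3(BJ)/def2-TZVP//B3LYP-D3(BJ)/def2-SVP moves the barrier, counted from the separated molecules, by 0.3 kcal/mol, which counts as about the same, both in electronic energy in the gas phase. Then, set against B3LYP-D3(BJ)/def2-SVP, ωB97M-V/def2-TZVP//B3LYP-D3(BJ)/def2-SVP raises the barrier, counted from the separated molecules, by 4.4 kcal/mol, both in electronic energy in the gas phase. Finally, set against B3LYP-D3(BJ)/def2-SVP, ωB97X-D/def2-TZVP//B3LYP-D3(BJ)/def2-SVP raises the barrier, counted from the separated molecules, by 7.4 kcal/mol, both in electronic energy in the gas phase.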